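Take nothing on trust and begin at the reactant end of the path, where no bond has started to change: `[N-:3]=[N+:5]=[O:9].COC(OC)[C:4]#[C:7]C>>COC(OC)[c:4]1[n:3][n:5][o:9][c:7]1C`. The step drawn here, read from left to right, is a 1,3-dipolar cycloaddition of nitrous oxide to an alkyne.

The drawing alone tells this much. N5 stands in the middle of the three-atom molecule and carries a formal positive charge; N3 stands at one end and carries a formal negative charge, and O9 stands at the other end. In the alkyne, C4 and C7 are joined by a triple bond. C4 carries a carbon that bears two methoxy groups, and C7 carries a methyl group. On the right of the arrow, O9-C7 and N3-C4 are new bonds: two bonds form, one at each end of the three-atom molecule. The pairing is specific, too: N3 goes to the carbon with the methoxy-bearing group, and O9 goes to the carbon with the methyl group. The product as drawn holds a five-membered ring. In it, C4 is joined to N3, N3 to N5, N5 to O9, O9 to C7, and C7 to C4.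

The drawing fixes where the atoms end up. The road between needs figures, and a sceptic wants the terms of each figure settled at the outset. Unless something else is named, barriers are counted from the complex of the two partners and given in electronic energy, in the gas phase, at B3LYP-D3(BJ)/def2-SVP. The bond orders are of Wiberg's kind, in the IAO basis.

How far have the two forming bonds come at the transition state? The two forming bonds have made 26% of their change in bond order at the transition state, on average: by that measure (under 40% early, over 60% late) it is early; where it lies on the way, in per cent of the stretch, is another measure. And where on the way does that transition state stand? 32% of the stretch of the path in which the bonds change lies before the transition state.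

New bonds are easy to claim, so check the atoms themselves: how far apart are O9 and C7 at that point, and N3 and C4? In the calculation, once 32% of the stretch of the path in which the bonds change lies behind, the electronic energy at B3LYP-D3(BJ)/def2-SVP in the gas phase has come to 28.1 kcal/mol above the complex of the two partners; O9-C7 measures 2.18 Å (bond order 0.26), N3-C4 measures 2.01 Å (0.38).

How high is the barrier, then? The calculation finds a barrier that comes to 28.1 kcal/mol above the complex of the two partners, in electronic energy at B3LYP-D3(BJ)/def2-SVP in the gas phase. Beside it stands a barrier that comes to 32.0 kcal/mol above the complex of the two partners, in electronic energy at ωB97M-V/def2-TZVP//B3LYP-D3(BJ)/def2-SVP in the gas phase. The path has a single stage.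

The same two pairs of atoms deserve a second look: what do O9-C7 and N3-C4 measure near the close of the stretch? On the computed path, once 97% of the stretch of the path in which the bonds change lies behind, the electronic energy at B3LYP-D3(BJ)/def2-SVP in the gas phase has come to 26.9 kcal/mol below the complex of the two partners; O9-C7 measures 1.43 Å (bond order 1.07), N3-C4 measures 1.42 Å (1.18). At 97% of that stretch the path is not yet at its end: the energy there lies 13.7 kcal/mol above the minimum at the product end of the path. Computed for the step is a -40.6 kcal/mol reaction energy between the minima at the two ends of the path, in electronic energy at B3LYP-D3(BJ)/def2-SVP in the gas phase.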